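`CC1(C)[CH:8]=[CH:2][CH:1]=[CH:4]1.c1ccc([CH:3]=[S:6])cc1`

Six atoms make up the ring in which the bonds change: C8, C2, C1 and C4 of the diene `CC1(C)[CH:8]=[CH:2][CH:1]=[CH:4]1`, and C3 and S6 of the dienophile `c1ccc([CH:3]=[S:6])cc1`. The reaction as drawn is `CC1(C)[CH:8]=[CH:2][CH:1]=[CH:4]1.c1ccc([CH:3]=[S:6])cc1>>CC1(C)[C@H:8]2[CH:2]=[CH:1][C@@H:4]1[S:6][C@@H:3]2c1ccccc1`. In the diene, the carbon with the two methyl groups joins C8 and C4, and it still joins them in the product. C3 carries the phenyl group and a hydrogen, and S6 carries nothing beyond its link to C3.

What must happen to these six atoms? Two bonds form, C8-C3 and C4-S6, and they close the new ring. C2-C1 rises to a double bond. C8-C2, C1-C4 and C3-S6 each drop to a single bond.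

If the bonds are the same on every path, what tells the paths apart? The answer is a name. One path is endo and the other exo, with the phenyl group on C3 as the reference group. The endo path ends in `CC1(C)[C@@H:4]2[CH:1]=[CH:2][C@H:8]1[C@@H:3](c1ccccc1)[S:6]2` and the exo path ends in `CC1(C)[C@@H:4]2[CH:1]=[CH:2][C@H:8]1[C@H:3](c1ccccc1)[S:6]2`. Read atom by atom, the two drawn products differ in the configuration at C3. Both paths start from the same two molecules.

One convention comes in here: the bond orders are of Wiberg's kind, in the IAO basis, at B3LYP-D3(BJ)/def2-SVP. Several questions now stand open. What does each transition state look like? How far has each pair of new bonds come there? How high is each barrier, and what goes with it?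

Take the endo path. What do the two new bonds look like at its saddle point? The optimised structure has C8-C3 at 2.31 Å and C4-S6 at 2.44 Å at the endo transition state. How far have they come in bond order? On average the two forming bonds stand at 37% of their change in bond order.

Now the exo path, from the same two molecules. Its optimised saddle point has C8-C3 at 2.23 Å and C4-S6 at 2.52 Å at the exo transition state. And the progress in bond order on this path? On average the two forming bonds stand at 39% of their change in bond order. How do the two new bonds stand to each other here? C8-C3 and C4-S6 are about equally far along at the exo transition state.

Where on the way from the molecules to the product do these saddle points stand? The transition state is early in both paths.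

With both structures in view, the question of height can be put. The setting, unless another is named: electronic energy, ωB97M-V/def2-TZVP//B3LYP-D3(BJ)/def2-SVP, the gas phase, with a barrier measured from the separated molecules. Set side by side in the calculation, going from the endo path to the exo path raises the barrier in electronic energy above the separated molecules at ωB97M-V/def2-TZVP//B3LYP-D3(BJ)/def2-SVP in the gas phase by 4.7 kcal/mol, from 6.9 kcal/mol to 11.6 kcal/mol. On these barriers, the endo path is favoured over the exo path, of the paths computed. A second pair of figures stands beside these: the barrier in electronic energy above the separated molecules at B3LYP-D3(BJ)/def2-SVP in the gas phase on the endo path, 1.9 kcal/mol, is lower than that on the exo path, 6.5 kcal/mol.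

What of the two ends of each path, the separate molecules and the product? In the calculation, the reaction energy in electronic energy between the separate, relaxed molecules of the two sides at ωB97M-V/def2-TZVP//B3LYP-D3(BJ)/def2-SVP in the gas phase on the exo path, -26.3 kcal/mol, is higher than that on the endo path, -29.3 kcal/mol.

What sets the two transition states apart? Begin with the bond that reaches C3: C8-C3 at the exo transition state, 2.23 Å, is shorter than that bond at the endo transition state, 2.31 Å. Then comes the bond that reaches S6: C4-S6 at the exo transition state, 2.52 Å, is longer than that bond at the endo transition state, 2.44 Å.

Do the two paths part in the mean progress of their new bonds? In the calculation, the mean share of their change in bond order that the two forming bonds have made at the endo transition state, 37%, and that at the exo transition state, 39%, are about the same. How even is the progress of the pair on each path? For this the calculation has a synchronicity, and the synchronicity at the endo transition state, 0.91, is smaller than that at the exo transition state, 0.98.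

And the C4-S6 distance at the transition state, how does it go with the barrier?

In this pair the lower barrier in electronic energy above the separated molecules at ωB97M-V/def2-TZVP//B3LYP-D3(BJ)/def2-SVP in the gas phase goes with the shorter C4-S6 distance at the transition state.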